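`C=C[N:3]=[N+:9]=[N-:8].C[C:5]([N+](=O)[O-])=[CH2:7]`

Two bonds have to be made in this step: N3-C7 forms and N8-C5 forms. None is broken outright. The reactants are the vinyl azide `C=C[N:3]=[N+:9]=[N-:8]` and the nitroalkene `C[C:5]([N+](=O)[O-])=[CH2:7]`. N3 is the azide nitrogen that carries the vinyl group, N9 is the central nitrogen with the formal positive charge, and N8 is the terminal nitrogen with the formal negative charge. In the alkene, C5 bears both the methyl group and the nitro group, while C7 is the unsubstituted methylene end. Joining N3 to C7 and N8 to C5 closes a ring, so the product `C=C[N:3]1[N:9]=[N:8][C@@:5](C)([N+](=O)[O-])[CH2:7]1` holds the five atoms N3, N9, N8, C5 and C7 in one cycle. C7-C5 and N3-N9 each drop to a single bond in the drawing, and C5 becomes a stereocentre with four different neighbours. The vinyl group on N3 and the nitro group on C5 are spectators as drawn.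

The saddle point and the minima on both sides of it were optimised at B3LYP-D3(BJ)/def2-SVP in the gas phase; the other levels discussed below are single points on those same geometries. Two questions are open for this case. How high is the barrier? How does its value depend on the level chosen for the energy?

A convention comes before any value: energies are given in electronic energy at B3LYP-D3(BJ)/def2-SVP in the gas phase, unless something else is named, and a barrier is counted from the separated molecules.

The shifts are taken up ahead of the barriers themselves, starting with the change of basis set. Here, going from B3LYP-D3(BJ)/def2-SVP to B3LYP-D3(BJ)/def2-TZVP//B3LYP-D3(BJ)/def2-SVP, in electronic energy in the gas phase, raises the barrier, counted from the separated molecules, by 3.8 kcal/mol. The second change keeps the basis set of the geometry and exchanges the other part of the level's name. In that case, going from B3LYP-D3(BJ)/def2-SVP to PBE0-D3(BJ)/def2-SVP//B3LYP-D3(BJ)/def2-SVP, in electronic energy in the gas phase, moves the barrier, counted from the separated molecules, by 0.4 kcal/mol, which counts as about the same.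

What is shown by these two comparisons concerns this saddle point and these three levels alone. The absolute values can now be set side by side in the same order: on the geometries optimised at B3LYP-D3(BJ)/def2-SVP, the saddle point's and those of the minima on both sides, the barrier in electronic energy above the separated molecules in the gas phase comes to 12.1 kcal/mol at B3LYP-D3(BJ)/def2-SVP, 15.9 kcal/mol at B3LYP-D3(BJ)/def2-TZVP and 11.7 kcal/mol at PBE0-D3(BJ)/def2-SVP.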